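`FC(F)(F)OC[C:6](COC(F)(F)F)=[O+:3][O-:5].[OH2:9]`

Note to self: start from the drawing. C6 bears two identical trifluoromethoxymethyl groups, and each reaches the reacting carbon through a methylene. C6 is double-bonded to O3, and O3 is drawn with a plus and joined to O5, which is drawn with a minus. The other molecule is plain water. The step as drawn: `FC(F)(F)OC[C:6](COC(F)(F)F)=[O+:3][O-:5].[OH2:9]>>FC(F)(F)OC[C:6](COC(F)(F)F)([O:3][OH:5])[OH:9]`. Partner A is `[O-:5][O+:3]=[C:6](COC(F)(F)F)COC(F)(F)F`, which bears O3, O5 and C6, and partner B is `[OH2:9]`, which bears H9 and O9. The step drawn here, read from left to right, is a gas-phase addition of the O-H bond of a single water or alcohol molecule across a carbonyl oxide.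

Reading the two sides against each other: C6-O9 forms and O5-H9 forms, while O9-H9 breaks. That makes two bonds formed and one broken. On the product side C6 carries a hydroxyl on O9 and a chain through O3 and O5 that ends in H9, and C6-O3 drops to a single bond. One convention before going on: the charges are IAO charges and the bond orders are of Wiberg's kind, in the IAO basis, at B3LYP-D3(BJ)/def2-SVP.

From the structures one would expect the two side groups to pull electron density away from C6. The forecaster reasoned that this would make C6 a better acceptor and should lower the barrier somewhat. It also thought the two groups might get in the way of the incoming water. The forecaster argued that a single water would have to deliver its proton over a short path, and that this would keep the barrier up. The barrier was expected to come from the balance of these effects. The forecaster expected attack at C6 to lead and the proton transfer to trail. The forecaster reasoned that the negative O5 would draw H9 across only once O9 had begun to bond. It expected C6-O9 to stand partway from no bond to a single bond, and expected O9-H9 to be stretched slightly beyond its equilibrium value. It concluded that C6-O9 would be further along than O9-H9 in fractional change of bond order.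

Now the optimised saddle point. It has C6-O9 at 1.98 Å and O5-H9 at 1.48 Å and O9-H9 at 1.07 Å at the transition state. The forecast of 1.98 Å for C6-O9 was exactly right, which counts as a hit. As for the bond that breaks, the forecast of 1.06 Å for O9-H9 was 0.01 Å too short, which counts as a hit. In bond orders, the same structure has a C6-O9 bond order of 0.36, an O5-H9 bond order of 0.27 and an O9-H9 bond order of 0.62. The drawn double bond stands at a C6-O3 bond order of 1.36.

How far has each bond come? C6-O9 has covered 35% of the way to its product bond order. In the same count, O9-H9 has covered 23% of the way to its product bond order, and O5-H9 has covered 24% of the way to its product bond order. The blind forecast that C6-O9 would be further along than O9-H9 at the transition state has the numbers leaning in its favour: they put C6-O9 ahead, though not by enough on every measure for a firm call. For the two bonds to the moving proton, along the path O5-H9 and O9-H9 change together. The three forming and breaking bonds have made 27% of their change in bond order on average at the transition state. The path runs in one stage, and the transition state is early.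

Which partner gives electrons? Partner B has given up 0.07 e of charge at the transition state, and partner A has taken up 0.07 e of charge at the transition state. On the orbital side, the gap from the HOMO of partner A to the LUMO of partner B at B3LYP-D3(BJ)/def2-SVP, 8.2 eV, is larger than the gap from the HOMO of partner B to the LUMO of partner A at B3LYP-D3(BJ)/def2-SVP, 5.4 eV.

Now the energies. The level is PBE0-D3(BJ)/def2-TZVP//B3LYP-D3(BJ)/def2-SVP in the gas phase and the energies are given in enthalpy, unless something else is named; a barrier is counted from the complex of the two partners. What does it cost to bend each partner into shape? The electronic distortion energy of partner B at B3LYP-D3(BJ)/def2-SVP in the gas phase, 5.6 kcal/mol, is smaller than that of partner A, 20.0 kcal/mol. Set against that cost is an electronic interaction energy of -32.9 kcal/mol between the two distorted partners at the transition state at B3LYP-D3(BJ)/def2-SVP in the gas phase.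

How high is the step? The calculation gives a barrier in enthalpy above the complex of the two partners at PBE0-D3(BJ)/def2-TZVP//B3LYP-D3(BJ)/def2-SVP in the gas phase that comes to 8.2 kcal/mol. The blind forecast of 14.0 kcal/mol for the barrier in enthalpy above the complex of the two partners at PBE0-D3(BJ)/def2-TZVP//B3LYP-D3(BJ)/def2-SVP in the gas phase was 5.8 kcal/mol too high. The step closes with a reaction energy of -34.8 kcal/mol in enthalpy between the minima at the two ends of the path at PBE0-D3(BJ)/def2-TZVP//B3LYP-D3(BJ)/def2-SVP in the gas phase.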